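Take `[CH:4]#[N+:7][NH-:8].C[C:6]#[C:1]c1ccc(C#N)cc1>>C[c:6]1[nH:8][n:7][cH:4][c:1]1-c1ccc(C#N)cc1`: the bonds you have to make are C4-C1 and N8-C6, and the bonds you have to open are the triple bonds C4-N7 and C1-C6. The step drawn here, read from left to right, is a 1,3-dipolar cycloaddition of a nitrile imine to an alkyne. What is the left-hand molecule? It is `[CH:4]#[N+:7][NH-:8]`, a chain of three heavy atoms: C4 bears one hydrogen and is triple-bonded to N7, which carries the formal positive charge, while N8, at the other end, bears one hydrogen and the formal negative charge. And its partner? `C[C:6]#[C:1]c1ccc(C#N)cc1` is an internal alkyne. C6 bears a methyl group, and C1 bears a benzene ring with a cyano group in the para position. Which atoms meet? C4 meets C1, the ring-bearing carbon, and N8 meets C6, the methyl-bearing carbon. What do you get? The product, `C[c:6]1[nH:8][n:7][cH:4][c:1]1-c1ccc(C#N)cc1`, has a new five-membered ring of C1, C6, N8, N7 and C4, with the two nitrogens adjacent. In that ring C4 bears its hydrogen, N8 its hydrogen, C6 the methyl group and C1 the cyanophenyl group. Geometries from B3LYP-D3(BJ)/def2-SVP; on them electronic energies in the gas phase, barriers from the complex of the two partners. Between M06-2X/def2-TZVP and ωB97M-V/def2-TZVP this step's barrier moves by -1.3 kcal/mol: from 15.8 kcal/mol to 14.5 kcal/mol. In its class, 121 steps computed alike, the same change comes to -1.3 kcal/mol in the median and to between -1.9 kcal/mol and -0.9 kcal/mol in eight of ten: this step lies inside that span. The ωB97M-V/def2-TZVP barrier of a next step computed alike is estimated from its M06-2X/def2-TZVP barrier by adding the class's median, and 0.6 kcal/mol is the allowance: eight of ten or more of the counted steps lay inside. By themselves this step's two barriers differ by 1.3 kcal/mol; adding the median gives 14.5 kcal/mol and leaves 0.0 kcal/mol: within the allowance. This step belongs to the 121 steps counted.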